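`CC(C)(C)[N+:6](=[CH2:7])[CH-:8][CH:1]=[C:9](C)[CH3:2]>>CC(C)(C)[N:6]([CH3:7])/[CH:8]=[CH:1]\[C:9](C)=[CH2:2]`

`C[C:9](=[CH:1][CH-:8][N+:6](c1ccc([N+](=O)[O-])cc1)=[CH2:7])[CH3:2]>>C[C:9](/[CH:1]=[CH:8]\[N:6](c1ccc([N+](=O)[O-])cc1)[CH3:7])=[CH2:2]`

One class holds both reactions shown: taken from left to right as drawn, either one is a [1,6] shift of hydrogen from a methyl group, cis to the dipole on the far carbon of the vinyl group, to the methylene end of a vinyl azomethine ylide, giving an N-methyl-1-aminodiene.

Both reactions work on the same stretch of atoms, with the same labels. In the tert-butyl member and the 4-nitrophenyl member alike, the left-hand side is a single molecule: N6 carries a formal positive charge and a double bond to the methylene carbon C7, and its neighbour C8 carries a formal negative charge. C8 is joined to C1, C1 is double-bonded to C9, and C9 bears two methyl groups, one of them the carbon C2 with the hydrogen H2. The right-hand side is again a single molecule, with no formal charge on N6 or C8. The new bond is H2-C7, which makes C7 a methyl group on N6. H2-C2 is lost, and C2 becomes a methylene end. N6-C7 drops to a single bond, C1-C8 rises to a double bond, C9-C1 drops to a single bond and C2-C9 rises to a double bond.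

One group separates the two members: the group on N6. The tert-butyl member has a tert-butyl group there, joined through its central carbon. The 4-nitrophenyl member has a benzene ring joined through one ring carbon, with a nitro group on the ring carbon opposite. On both sides of each reaction this group sits on N6, an atom whose bonds change. The group's atom bonded to N6 stands two bonds from C7 and five bonds from C2.

What is compared throughout is the reaction energy at B3LYP-D3(BJ)/def2-SVP in the gas phase; the structures of reactants and products were optimised once, at B3LYP-D3(BJ)/def2-SVP, and their harmonic frequencies come from that level too; a reaction energy is, for both members, the difference between the reactant and the product, each at its lowest located minimum, left-hand side subtracted from right-hand side; which member has the lower, that is the more negative, reaction energy is said only for differences above 1.0 kcal/mol; in the free energies the temperature is 298.15 K and each molecule is an ideal gas at 1 atm. In electronic energy the reaction energy of the tert-butyl member is -19.1 kcal/mol and that of the 4-nitrophenyl member -28.4 kcal/mol, so that the 4-nitrophenyl member lies 9.3 kcal/mol lower. In free energy the tert-butyl member shows a reaction energy of -18.2 kcal/mol, the 4-nitrophenyl member one of -25.7 kcal/mol; the difference comes to 7.5 kcal/mol, and the lower value belongs to the 4-nitrophenyl member. The 4-nitrophenyl member's reaction energy less the tert-butyl member's equals the energy of an exchange on paper, in which the 4-nitrophenyl member's reaction runs forwards and the tert-butyl member's backwards. As the kind of energy changes, the tert-butyl member's reaction energy shifts by +0.9 kcal/mol, the 4-nitrophenyl member's by +2.7 kcal/mol; with its sign, the difference is -9.3 kcal/mol before and -7.5 kcal/mol after the change, 1.8 kcal/mol apart. For this class the count runs over 58 pairs, which draw on 63 reactions: a pair's difference changes by a median of 0.4 kcal/mol, against 1.4 kcal/mol for a reaction energy alone, both as sizes; in eight pairs out of ten the change is 1.4 kcal/mol or less; a lower member is named in electronic energy in 51 pairs; in free energy that member stays lower in 48, gives way in none, and the call is too close in 3; the pairs counted for the class include this pair. If a further pair from the class is to be judged, take the difference in free energy to be its value in electronic energy: within 1.4 kcal/mol of that value eight times out of ten; in 48 of the 51 ranked pairs the lower member stays the same; for a single reaction energy the median shift is 1.4 kcal/mol: at least twice a difference's 0.4 kcal/mol; whether the harmonic treatment is right in itself, these counts do not say. In this pair the difference changes by 1.8 kcal/mol, outside the rule's 1.4 kcal/mol; the ranking is the same both times: the 4-nitrophenyl member lies lower in electronic energy and in free energy.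

How often such an estimate holds was counted on some computed cases of the class; for further cases it may hold less often.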